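On seeing the three-membered ring, the forecaster thought that it should want to open. The two reactants are ethane, `C[CH3:8]`, and the small ring `O[C:9]1=[C:7]=[CH:5]1`, in which C9 bears the hydroxyl group and is bonded to both C7 and C5. The product is one molecule, `C[CH2:8][CH:9](O)[C:7]#[CH:5]`, an open chain in which C7 and C5 are drawn as a terminal triple bond. Setting the two sides next to each other gives the bookkeeping. H8-C9 forms and C8-C9 forms, so C9 picks up both a hydrogen and a carbon of ethane. C8-H8 breaks in ethane, and C9-C5 breaks in the ring.

The forecaster reasoned that opening the ring would leave C9 as a divalent carbon bearing the hydroxyl group. It reasoned that the oxygen lone pair should steady that carbon and make it somewhat reluctant to insert. The forecaster held that this steadying would not count for much, so that the barrier should stay small. It expected some cost all the same, since an unactivated primary bond to hydrogen would have to be attacked while part of the ring opening would have to be paid for. The forecaster argued that the product should lie very low against the reactants, so that the transition state should be early. From that it expected the ethane bond to hydrogen to be only moderately stretched. It expected the ring bond to be stretched but still holding.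

Now the geometry. At the saddle point the calculation gives H8-C9 at 1.17 Å and C8-C9 at 2.05 Å and C8-H8 at 1.43 Å and C9-C5 at 1.46 Å at the transition state. To judge how much bonding stands behind those distances a definition is needed: by bond order is meant the Wiberg bond order in the IAO basis, by charge the IAO charge, at B3LYP-D3(BJ)/def2-SVP on the data set's geometries. On the two bonds to C9 that form: the bond order of C8-C9 at the transition state, 0.38, is smaller than that of H8-C9, 0.58. On the two bonds that break: the bond order of C9-C5 at the transition state, 0.94, is larger than that of C8-H8, 0.29. The calculation also gives a bond order of 1.85 for C5-C7 at the transition state. As a share of each bond's own change, C8-H8 stands at 70% of its change in bond order, and H8-C9 stands at 64% of its change in bond order. For the other pair, C8-C9 stands at 38% of its change in bond order, and C9-C5 stands at 36% of its change in bond order. Over the whole set, on average the four forming and breaking bonds stand at 52% of their change in bond order.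

The energies need their convention: barriers are counted from the separate reactants, each as the data set optimised it on its own; unless something else is named they are given in electronic energy, in the gas phase, at B3LYP-D3/TZVP. The energies are the RGD1 data set's own, at B3LYP-D3/TZVP; the set assigned the saddle point to this reaction with a trained classifier and reports no path followed from it at a DFT level; bond orders and charges are ours, at B3LYP-D3(BJ)/def2-SVP on the data set's geometries. For the insertion the calculation gives a barrier of 53.3 kcal/mol in electronic energy at B3LYP-D3/TZVP in the gas phase (above the separate reactants, each as the data set optimised it on its own). For the balance of the two sides it gives a reaction energy of -53.0 kcal/mol in electronic energy at B3LYP-D3/TZVP in the gas phase (between the molecules of the two sides, each as the data set optimised it on its own). For the way back it gives a reverse barrier of 106.3 kcal/mol in electronic energy at B3LYP-D3/TZVP in the gas phase (above the product as the data set optimised it on its own).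

That leaves the verdicts, item by item. On the height of the climb: the blind forecast of 15.0 kcal/mol for the barrier in electronic energy at B3LYP-D3/TZVP in the gas phase (above the separate reactants, each as the data set optimised it on its own) came out 38.3 kcal/mol too low. On the look of the saddle point: the blind forecast that the transition state would be early does not hold: the saddle point is central. On the ethane bond to hydrogen: the blind forecast of 1.25 Å for C8-H8 at the transition state came out 0.18 Å too short. On the ring bond: the forecast of 1.85 Å for C9-C5 came out 0.39 Å too long.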